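Six atoms make up the ring in which the bonds change at the saddle point of `Br[C:1]([CH:8]=[CH2:7])=[CH2:9].c1cc(C[CH:2]=[O:3])ccn1>>Br[C:1]1=[CH:8][CH2:7][C@@H:2](Cc2ccncc2)[O:3][CH2:9]1`. As drawn, from left to right, this step is a hetero-Diels-Alder reaction of a diene with a heterodienophile. What is attached to what? C1 carries the bromine and is joined to the methylene end C9 and to C8; C8 is joined to the other methylene end, C7. C2 is the aldehyde carbon, double-bonded to O3, and it bears a methylene group linked to the pyridine ring.

What has to change? Two bonds form, C7-C2 and C9-O3. C8-C1 rises to a double bond. C7-C8 drops to a single bond, C1-C9 drops to a single bond, and C2-O3 drops to a single bond. The bromine stays on C1. The saddle point is endo. It was optimised at B3LYP-D3(BJ)/def2-SVP in the gas phase, as were the minima on both sides, and each other level here is a single point on those geometries.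

A sceptic now has three questions. How high is the barrier at the level of the geometry? What does each other level give for these very structures? How far from the first number does each of the others stand? Any answer needs its convention fixed beforehand. Here the level is B3LYP-D3(BJ)/def2-SVP in the gas phase, energies are told in electronic energy and a barrier is measured from the separated molecules, save where something else is named.

So what stands between the separated molecules and the saddle point? The calculation finds an 18.2 kcal/mol barrier at B3LYP-D3(BJ)/def2-SVP in the gas phase, in electronic energy, above the separated molecules. A careful reader asks what stands beside that number. The first answer comes to a 28.2 kcal/mol barrier at B3LYP/def2-SVP//B3LYP-D3(BJ)/def2-SVP in the gas phase, in electronic energy, above the separated molecules. Another basis set brings a 17.2 kcal/mol barrier at B3LYP-D3(BJ)/6-31G(d)//B3LYP-D3(BJ)/def2-SVP in the gas phase, in electronic energy, above the separated molecules. A further basis set yields a 22.5 kcal/mol barrier at B3LYP-D3(BJ)/def2-TZVP//B3LYP-D3(BJ)/def2-SVP in the gas phase, in electronic energy, above the separated molecules. What of levels with another name? One of them gives a 20.2 kcal/mol barrier at M06-2X/6-31G(d)//B3LYP-D3(BJ)/def2-SVP in the gas phase, in electronic energy, above the separated molecules. The remaining one gives a 24.2 kcal/mol barrier at ωB97M-V/def2-TZVP//B3LYP-D3(BJ)/def2-SVP in the gas phase, in electronic energy, above the separated molecules.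

What about the far end of the path, the product set against the two starting molecules? The step has a -29.5 kcal/mol reaction energy at B3LYP-D3(BJ)/def2-SVP in the gas phase, in electronic energy, between the separate, relaxed molecules of the two sides. The single points follow in the order already taken, beginning with a -23.1 kcal/mol reaction energy at B3LYP/def2-SVP//B3LYP-D3(BJ)/def2-SVP in the gas phase, in electronic energy, between the separate, relaxed molecules of the two sides. Next comes a -29.9 kcal/mol reaction energy at B3LYP-D3(BJ)/6-31G(d)//B3LYP-D3(BJ)/def2-SVP in the gas phase, in electronic energy, between the separate, relaxed molecules of the two sides. The third entry is a -22.6 kcal/mol reaction energy at B3LYP-D3(BJ)/def2-TZVP//B3LYP-D3(BJ)/def2-SVP in the gas phase, in electronic energy, between the separate, relaxed molecules of the two sides. The fourth is a -36.3 kcal/mol reaction energy at M06-2X/6-31G(d)//B3LYP-D3(BJ)/def2-SVP in the gas phase, in electronic energy, between the separate, relaxed molecules of the two sides. The calculation closes this series with a -30.0 kcal/mol reaction energy at ωB97M-V/def2-TZVP//B3LYP-D3(BJ)/def2-SVP in the gas phase, in electronic energy, between the separate, relaxed molecules of the two sides.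

That leaves the third question, the distance of the barriers from the geometry's own level, taken in the order used for the barriers. Set against B3LYP-D3(BJ)/def2-SVP, B3LYP/def2-SVP//B3LYP-D3(BJ)/def2-SVP raises the barrier, counted from the separated molecules, by 10.0 kcal/mol; both barriers are in electronic energy in the gas phase. Next in that order, set against B3LYP-D3(BJ)/def2-SVP, B3LYP-D3(BJ)/def2-TZVP//B3LYP-D3(BJ)/def2-SVP raises the barrier, counted from the separated molecules, by 4.3 kcal/mol; both barriers are in electronic energy in the gas phase. Among the levels with another name, set against B3LYP-D3(BJ)/def2-SVP, M06-2X/6-31G(d)//B3LYP-D3(BJ)/def2-SVP raises the barrier, counted from the separated molecules, by 2.0 kcal/mol; both barriers are in electronic energy in the gas phase. And for the remaining level, set against B3LYP-D3(BJ)/def2-SVP, ωB97M-V/def2-TZVP//B3LYP-D3(BJ)/def2-SVP raises the barrier, counted from the separated molecules, by 6.0 kcal/mol; both barriers are in electronic energy in the gas phase.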